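A trimethylsilyl group and a furan ring both sit on the carbonyl carbon in `C[Si:4](C)(C)[C:7](c1ccoc1)=[O:1]>>C[Si:4](C)(C)[O:1][C:7]c1ccoc1`. As drawn, from left to right, this step is a 1,2-shift of silicon from carbon to oxygen in an acylsilane. In the reactant `C[Si:4](C)(C)[C:7](c1ccoc1)=[O:1]`, the carbonyl carbon C7 has three partners: the oxygen O1 through a double bond, the silicon atom Si4 through a single bond, and a ring carbon of the furan through a single bond. C7 carries no hydrogen. Si4 bears three methyl groups besides C7. The furan is a five-membered ring of four carbons and one oxygen; the ring carbon bonded to C7 has no bond to the ring oxygen, and on the short way round one ring carbon lies between them. In the product `C[Si:4](C)(C)[O:1][C:7]c1ccoc1`, Si4 is bonded to O1, and O1 to C7. Si4-C7 breaks and Si4-O1 forms in the same step, while C7-O1 drops to a single bond. C7 ends as a carbene carbon with two bonds, to O1 and to the ring carbon, and no formal charge stands on any atom.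

Every structure stays as optimised in the gas phase; a solvent model changes the energy alone; all barriers rest on electronic energies from B3LYP-D3(BJ)/def2-SVP; every barrier is taken from the reactant at its lowest located minimum. From the gas phase to a conductor-like polarizable continuum model of toluene this step's barrier goes from 36.2 kcal/mol to 37.3 kcal/mol; the shift with the change of medium is +1.1 kcal/mol. Across the 105 steps counted in this class, the median shift of the barrier is +0.5 kcal/mol; eight of ten lie between +0.1 kcal/mol and +0.9 kcal/mol; this step is one of the counted; it lies above that span. Should a further step of the class come up, add 0.5 kcal/mol to the value in the gas phase, and the result estimates that step's barrier in the conductor-like model of toluene; the margin on that is 0.4 kcal/mol, the farthest that the span runs from its median; the margin speaks of the shift alone and leaves open whether the continuum model is right; with 0.4 kcal/mol of margin on 0.5 kcal/mol, eight cases of ten share the sign of the shift, while its size runs from +0.1 kcal/mol to +0.9 kcal/mol. Taking this step as the case, 36.2 kcal/mol plus 0.5 kcal/mol is 36.7 kcal/mol; the calculation in the conductor-like model of toluene gives 37.3 kcal/mol, a distance of 0.6 kcal/mol, outside the margin; without the 0.5 kcal/mol of the rule the gap is 1.1 kcal/mol.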